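`[N-:8]=[N+:9]=[O:6].CCOC(=O)[C:5]1=[CH:3]CCCC1`

Student: How high is the barrier of this step, and how far does the number differ from one level to another?

Tutor: Begin with the ring of atoms in which the bonds change. At the saddle point it has five atoms, O6, N9, N8, C3 and C5, and the step that passes through it is `[N-:8]=[N+:9]=[O:6].CCOC(=O)[C:5]1=[CH:3]CCCC1>>CCOC(=O)[C@@:5]12CCCC[C@@H:3]1[N:8]=[N:9][O:6]2`. The step drawn here, read from left to right, is a 1,3-dipolar cycloaddition of nitrous oxide to an alkene. Read the two partners on the left. One is nitrous oxide, a chain of N8, N9 and O6. The other is an alkene in a six-membered carbon ring, with the ester group on C5 and one hydrogen on C3. Two bonds form, O6-C5 and N8-C3. C5-C3 drops to a single bond, and so does O6-N9. The saddle point is s-cis: the non-reacting carbonyl group on C5 has its oxygen on the same side of its bond to C5 as the double bond C5-C3.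

The saddle point and the minima on both sides were optimised at B3LYP-D3(BJ)/def2-SVP, and every other level here is a single point on those structures. Two questions are open at each level. How high does the saddle point stand above the separated molecules? And on which side of them does the product lie?

Here the level is B3LYP-D3(BJ)/def2-SVP in the gas phase, energies are told in electronic energy and a barrier is measured from the separated molecules, save where something else is named. The geometry's own level gives a barrier of 25.3 kcal/mol at B3LYP-D3(BJ)/def2-SVP in the gas phase, in electronic energy, above the separated molecules. For the whole step it gives a -2.6 kcal/mol reaction energy at B3LYP-D3(BJ)/def2-SVP in the gas phase, in electronic energy, between the separate, relaxed molecules of the two sides.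

Now take the level with the same name minus the dispersion term. The calculation there comes to a barrier of 31.6 kcal/mol at B3LYP/def2-SVP//B3LYP-D3(BJ)/def2-SVP in the gas phase, in electronic energy, above the separated molecules. At B3LYP-D3(BJ)/def2-SVP, in electronic energy, the D3(BJ) dispersion term lowers the barrier, counted from the separated molecules, by 6.3 kcal/mol. The step itself carries a 3.5 kcal/mol reaction energy at B3LYP/def2-SVP//B3LYP-D3(BJ)/def2-SVP in the gas phase, in electronic energy, between the separate, relaxed molecules of the two sides.

Next, keep the method and replace the basis set. This single point comes to a barrier of 29.2 kcal/mol at B3LYP-D3(BJ)/def2-TZVP//B3LYP-D3(BJ)/def2-SVP in the gas phase, in electronic energy, above the separated molecules, beside a 1.7 kcal/mol reaction energy at B3LYP-D3(BJ)/def2-TZVP//B3LYP-D3(BJ)/def2-SVP in the gas phase, in electronic energy, between the separate, relaxed molecules of the two sides. In electronic energy in the gas phase, the change from B3LYP-D3(BJ)/def2-SVP to B3LYP-D3(BJ)/def2-TZVP//B3LYP-D3(BJ)/def2-SVP raises the barrier, counted from the separated molecules, by 3.9 kcal/mol.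

Now keep that basis set and replace the method, one name after another. The first single point of this kind stands at a barrier of 28.6 kcal/mol at PBE0-D3(BJ)/def2-TZVP//B3LYP-D3(BJ)/def2-SVP in the gas phase, in electronic energy, above the separated molecules, beside a -4.6 kcal/mol reaction energy at PBE0-D3(BJ)/def2-TZVP//B3LYP-D3(BJ)/def2-SVP in the gas phase, in electronic energy, between the separate, relaxed molecules of the two sides. In electronic energy in the gas phase, the change from B3LYP-D3(BJ)/def2-SVP to PBE0-D3(BJ)/def2-TZVP//B3LYP-D3(BJ)/def2-SVP raises the barrier, counted from the separated molecules, by 3.3 kcal/mol. The second stands at a barrier of 30.5 kcal/mol at ωB97M-V/def2-TZVP//B3LYP-D3(BJ)/def2-SVP in the gas phase, in electronic energy, above the separated molecules, beside a -7.9 kcal/mol reaction energy at ωB97M-V/def2-TZVP//B3LYP-D3(BJ)/def2-SVP in the gas phase, in electronic energy, between the separate, relaxed molecules of the two sides. In electronic energy in the gas phase, the change from B3LYP-D3(BJ)/def2-SVP to ωB97M-V/def2-TZVP//B3LYP-D3(BJ)/def2-SVP raises the barrier, counted from the separated molecules, by 5.2 kcal/mol.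

The remaining level differs in method and basis set alike. It gives a barrier of 30.2 kcal/mol at ωB97X-D/6-311+G(d,p)//B3LYP-D3(BJ)/def2-SVP in the gas phase, in electronic energy, above the separated molecules, beside a -6.0 kcal/mol reaction energy at ωB97X-D/6-311+G(d,p)//B3LYP-D3(BJ)/def2-SVP in the gas phase, in electronic energy, between the separate, relaxed molecules of the two sides. In electronic energy in the gas phase, the change from B3LYP-D3(BJ)/def2-SVP to ωB97X-D/6-311+G(d,p)//B3LYP-D3(BJ)/def2-SVP raises the barrier, counted from the separated molecules, by 4.9 kcal/mol.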